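How high is the barrier of the step `Cl[C:9]([CH:5]=[CH2:6])=[CH2:7].O=C[C:2](F)=[CH2:8]>>O=C[C@@:2]1(F)[CH2:7][C:9](Cl)=[CH:5][CH2:6][CH2:8]1`, and how does that number vary with the kind of energy, the level of theory and the medium?

In `[CH2:6]=[CH:5][C:9](=[CH2:7])Cl` the chlorine sits on C9, which carries the methylene end C7 by a double bond and is joined by a single bond to C5, and C5 in turn carries the methylene end C6. In `[CH2:8]=[C:2](F)C=O` the fluorine and the formyl group both sit on C2, and C8 is the methylene end of that double bond. The new bonds are C6-C8 and C7-C2. The product `O=C[C@]1(F)CCC=C(Cl)C1` is a six-membered ring with the chlorine on its double bond.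

The step drawn here, read from left to right, is a Diels-Alder reaction.

From the structures alone, the forecaster reasoned that the chloro group on C9 would activate the diene only modestly. The forecaster judged the placement of the chlorine relative to the aldehyde carbon to be the less favoured electronic matching. The forecaster thought that the quaternary centre forming at C2 should add cost. The fluorine on C2 should slightly deactivate the dienophile. The forecaster concluded that the barrier should lie somewhat above that of the parent acrolein addition. The forecaster reasoned that turning two pi bonds into two sigma bonds should be strongly downhill, and it judged that the fluorine on a newly saturated carbon would cause no large penalty.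

Now the energies: unless the sentence names something else, read every energy as electronic energy at ωB97M-V/def2-TZVP on geometries from B3LYP-D3(BJ)/def2-SVP in the gas phase and every barrier as measured from the separated molecules.

The saddle point stands at a barrier of 18.3 kcal/mol above the separated molecules, in electronic energy at ωB97M-V/def2-TZVP//B3LYP-D3(BJ)/def2-SVP in the gas phase. The blind forecast of 20.5 kcal/mol for the barrier in electronic energy above the separated molecules at ωB97M-V/def2-TZVP//B3LYP-D3(BJ)/def2-SVP in the gas phase turned out 2.2 kcal/mol too high.

The next kind of energy brings in the vibrations, with a barrier of 19.9 kcal/mol above the separated molecules, in electronic energy with zero-point energy at ωB97M-V/def2-TZVP//B3LYP-D3(BJ)/def2-SVP in the gas phase. Enthalpy gives a barrier of 19.2 kcal/mol above the separated molecules, in enthalpy at ωB97M-V/def2-TZVP//B3LYP-D3(BJ)/def2-SVP in the gas phase. Free energy comes next, with a barrier of 32.8 kcal/mol above the separated molecules, in free energy (harmonic, 1 atm) at ωB97M-V/def2-TZVP//B3LYP-D3(BJ)/def2-SVP in the gas phase.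

The treatment of low modes after Grimme gives each vibration an entropy between that of a harmonic oscillator and that of a free rotor, closer to the rotor the softer the vibration, while zero-point energy and enthalpy stay harmonic. This treatment yields a barrier of 33.3 kcal/mol above the separated molecules, in free energy (low modes after Grimme, 1 atm) at ωB97M-V/def2-TZVP//B3LYP-D3(BJ)/def2-SVP in the gas phase.

The standard state is the last choice of this kind. The harmonic treatment then gives a barrier of 30.9 kcal/mol above the separated molecules, in free energy (harmonic, 1 M) at ωB97M-V/def2-TZVP//B3LYP-D3(BJ)/def2-SVP in the gas phase, and the low-mode treatment gives a barrier of 31.4 kcal/mol above the separated molecules, in free energy (low modes after Grimme, 1 M) at ωB97M-V/def2-TZVP//B3LYP-D3(BJ)/def2-SVP in the gas phase.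

The geometries can also stay fixed while the level changes: one set of structures, the saddle point and the minima on both sides as optimised at B3LYP-D3(BJ)/def2-SVP, gives a barrier in electronic energy above the separated molecules in the gas phase of 11.3 kcal/mol at B3LYP-D3(BJ)/def2-SVP, 14.2 kcal/mol at B3LYP-D3(BJ)/def2-TZVP, 11.4 kcal/mol at PBE0-D3(BJ)/def2-TZVP, 15.9 kcal/mol at ωB97X-D/def2-SVP and 18.3 kcal/mol at ωB97M-V/def2-TZVP.

The continuum solvent models come last: the barrier, counted from the separated molecules, falls by 1.9 kcal/mol on the way from the gas phase into the SMD (solvation model based on density) continuum model of acetonitrile, at B3LYP-D3(BJ)/def2-SVP, in electronic energy, and the barrier, counted from the separated molecules, falls by 1.1 kcal/mol on the way from the gas phase into the SMD (solvation model based on density) continuum model of toluene, at B3LYP-D3(BJ)/def2-SVP, in electronic energy.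

The step leads to the product ring. The path ends at a reaction energy of -48.7 kcal/mol between the minima at the two ends of the path, in electronic energy at ωB97M-V/def2-TZVP//B3LYP-D3(BJ)/def2-SVP in the gas phase. The two sides show a reaction energy of -50.4 kcal/mol between the separate, relaxed molecules of the two sides, in electronic energy at ωB97M-V/def2-TZVP//B3LYP-D3(BJ)/def2-SVP in the gas phase. The blind forecast of -37.0 kcal/mol for the reaction energy in electronic energy between the separate, relaxed molecules of the two sides at ωB97M-V/def2-TZVP//B3LYP-D3(BJ)/def2-SVP in the gas phase turned out 13.4 kcal/mol too high.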